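The groups at the reacting atoms can be read directly from the drawing: `Cc1ccc[n:4]c1.C[C:1](=[O:5])[O:9][OH:7]>>Cc1ccc[n+:4]([O-:7])c1.C[C:1]([OH:5])=[O:9]`. The step drawn here, read from left to right, is an oxidation of a pyridine at nitrogen to its N-oxide by a peracid. On the left stand two molecules. One is a pyridine, a six-membered ring of five carbons and the nitrogen N4, with a methyl group on one ring carbon. N4 has two ring carbons as neighbours and carries no hydrogen, and a single ring carbon stands between N4 and the carbon bearing the methyl group. The other molecule is peracetic acid, in which C1 carries a methyl group, a double bond to O5 and a single bond to O9. O9 is joined to O7, and O7 bears H7. On the right stand the N-oxide of that pyridine and acetic acid. The N-oxide has a formal positive charge on N4 and a formal negative charge on O7. In acetic acid, C1 bears a methyl group, the hydroxyl oxygen O5 and the doubly bonded O9. Two bonds form, N4-O7 and H7-O5. Two bonds break, O7-H7 and O7-O9. O7 passes from O9 to N4, and H7 passes from O7 to O5. C1-O5 drops to a single bond, and O9-C1 rises to a double bond. Both levels are run on one set of geometries, from B3LYP-D3(BJ)/def2-SVP; the energies are electronic, in the gas phase; by reaction energy is meant the difference between the separate, relaxed molecules of the two sides. The reaction energy of this step is -26.1 kcal/mol at B3LYP-D3(BJ)/def2-SVP, -25.4 kcal/mol at B3LYP-D3(BJ)/def2-TZVP; the shift is +0.7 kcal/mol. Among the 58 steps counted for this class, the median shift is +0.9 kcal/mol, with eight of ten between +0.8 kcal/mol and +1.5 kcal/mol; this step, one of those counted, lies under that span. On a further step of the class, the class's rule gives that step's reaction energy at B3LYP-D3(BJ)/def2-TZVP as the one at B3LYP-D3(BJ)/def2-SVP plus 0.9 kcal/mol, with a margin of 0.6 kcal/mol, as far as that span reaches from the median; such a margin covers the move from one level to the other and says nothing of the error left at the second. Worked on this step, -26.1 kcal/mol plus 0.9 kcal/mol makes -25.2 kcal/mol; the value computed at B3LYP-D3(BJ)/def2-TZVP is -25.4 kcal/mol, 0.2 kcal/mol away, inside the margin; since the margin is the span's longer side, a step beyond the end nearer the median can still lie inside it.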